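`Fc1c(F)c(F)c([N:1]=[N+:4]=[N-:6])c(F)c1F.CN(C)C(=O)[C:2]#[N:8]`

On the left of the drawing, a pentafluorophenyl ring sits on N1 of the azide and a dimethylamide group sits on C2 of the cyano compound: `Fc1c(F)c(F)c([N:1]=[N+:4]=[N-:6])c(F)c1F.CN(C)C(=O)[C:2]#[N:8]>>CN(C)C(=O)[c:2]1[n:1](-c2c(F)c(F)c(F)c(F)c2F)[n:4][n:6][n:8]1`. As drawn, from left to right, this step is a 1,3-dipolar cycloaddition of an organic azide to a cyano group. The azide is `[N-:6]=[N+:4]=[N:1]c1c(F)c(F)c(F)c(F)c1F`, with a chain of three nitrogens, N1, N4 and N6, and with N1 bonded to one carbon of the six-membered aryl ring. Each of the other five ring carbons carries a fluorine, including the two carbons on either side of the one bonded to N1. N4, in the middle of the chain, bears the formal positive charge. N6, at the open end, bears the formal negative charge and has no substituent. The partner is `CN(C)C(=O)[C:2]#[N:8]`. Its C2 is triple-bonded to N8 and single-bonded to the carbonyl carbon of the amide, and that carbonyl carbon also holds an oxygen and a nitrogen with two methyl groups. N8 is the open end of the cyano group and has no substituent. Two bonds form: N1-C2 joins the nitrogen bearing the aryl ring to the carbon bearing the amide, and N6-N8 joins the two open ends. The product, `CN(C)C(=O)[c:2]1[n:8][n:6][n:4][n:1]1-c1c(F)c(F)c(F)c(F)c1F`, has a new five-membered ring of one carbon and four nitrogens. The aryl group on N1 and the amide group on C2 stand on neighbouring ring atoms, and the drawing of the product has no formal charges. In this class two molecules meet at the saddle point; its barriers here are measured from the separated molecules, at B3LYP-D3(BJ)/def2-SVP, on that level's own geometries and harmonic frequencies, each gas ideal at 1 atm, 298.15 K. A Gibbs free energy of activation adds to the electronic barrier the changes in zero-point energy, thermal enthalpy and, times minus the temperature, entropy. In electronic energy the barrier is 15.0 kcal/mol, in free energy 28.7 kcal/mol: this step's correction comes to +13.7 kcal/mol. At the saddle point the two partners travel and tumble as one body; the free motion that is lost shows in the entropy term, +13.2 kcal/mol by itself. Counted over 31 of the class's steps, the correction has a median of +13.6 kcal/mol; the middle four fifths reach from +12.8 kcal/mol to +14.3 kcal/mol; the step told here lies inside that range. The class's lesson for a further step: electronic barrier plus 13.6 kcal/mol for the barrier in free energy; a margin of 0.8 kcal/mol covered at least four in five counted steps. This step's own sum, 28.6 kcal/mol, misses the computed 28.7 kcal/mol by 0.1 kcal/mol: inside the margin.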